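`O=c1o[cH:7][cH:9][c:8](C(F)(F)F)[cH:4]1.CC(=O)[C:5]#[CH:1]`

Which bonds have to be made and broken between C4, C5, C1 and C7 in `O=c1o[cH:7][cH:9][c:8](C(F)(F)F)[cH:4]1.CC(=O)[C:5]#[CH:1]>>CC(=O)[C:5]1=[CH:1][C@H:7]2OC(=O)[C@@H:4]1[C:8](C(F)(F)F)=[CH:9]2`? The step drawn here, read from left to right, is a Diels-Alder reaction of a 2-pyrone with an alkyne.

What are the two molecules? The pyrone `O=c1[cH:4][c:8](C(F)(F)F)[cH:9][cH:7]o1` is a six-membered ring of five carbons and one oxygen. The ring oxygen is bonded to C7 and to the carbonyl carbon, and the carbonyl carbon is bonded to C4. From C7 the ring runs on through C9 and C8 to C4. C7, C9 and C4 each carry one hydrogen, and C8 carries the trifluoromethyl group. The alkyne `[CH:1]#[C:5]C(C)=O` has its triple bond between C5 and C1. C1 is the terminal carbon, with one hydrogen, and C5 carries the acetyl group.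

Which atoms are joined? Two bonds form: C4-C5 and C7-C1. The acetyl-bearing carbon therefore joins C4, the ring neighbour of the carbon with the trifluoromethyl group, and the terminal carbon joins C7, the ring neighbour of the oxygen. No bond breaks as drawn.

What becomes of the bonds already present? With the pyrone written with alternating bonds, C9-C7 and C4-C8 are double and C8-C9 is single. C9-C7 drops to a single bond. C4-C8 drops to a single bond. C8-C9 rises to a double bond. The triple bond C5-C1 drops to a double bond.

What is new in the product `CC(=O)[C:5]1=[CH:1][C@@H:7]2[CH:9]=[C:8](C(F)(F)F)[C@H:4]1C(=O)O2`? A six-membered carbon ring of C4, C5, C1, C7, C9 and C8 is new, and the ring oxygen and the carbonyl carbon now form a lactone bridge between C7 and C4. C4 now bears C5, and C7 now bears C1; each keeps its hydrogen.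

Electronic energies in the gas phase, barriers from the separated molecules; both levels on geometries from B3LYP-D3(BJ)/def2-SVP. From B3LYP/def2-SVP to B3LYP-D3(BJ)/def2-SVP this step's barrier goes from 23.9 kcal/mol to 14.1 kcal/mol: by -9.8 kcal/mol. Among the 77 steps of its class computed alike the median move is -10.0 kcal/mol; between -11.0 kcal/mol and -8.9 kcal/mol lie eight of ten: this step lies inside that span. What to allow for on a next step of this class computed alike: 1.1 kcal/mol around the barrier at B3LYP/def2-SVP with the class's median added, as in eight of ten or more of these steps. On this step itself 23.9 kcal/mol with the median added gives 13.9 kcal/mol, 0.2 kcal/mol from the 14.1 kcal/mol at B3LYP-D3(BJ)/def2-SVP: within that allowance; taken as it is, the barrier at B3LYP/def2-SVP misses that at B3LYP-D3(BJ)/def2-SVP by 9.8 kcal/mol; this step is one of the 77 steps counted.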